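Notes to self on the insertion of a small dipole into an activated carbon-hydrogen bond. What the forecaster could see: the two drawn molecules, the list of bonds that change, the method and the medium. What it could not see: any energy, any length, any bond order from the calculation. The whole step is `[H]/[N:2]=[O+:9]/[CH2-:1].O[CH:7](O)O>>O[C:7](O)(O)[CH2:1][O:9][NH2:2]`. For naming, partner A is `[H]/[N:2]=[O+:9]/[CH2-:1]`, which bears C1, N2 and O9, and partner B is `O[CH:7](O)O`, which bears H7 and C7.

Reading the drawings only. Partner A is a chain of three heavy atoms, with a formal negative charge on the methylene carbon C1, a formal positive charge on O9, and N2 at the other end carrying one hydrogen. Partner B is one carbon, C7, with three hydroxyl groups and the single hydrogen H7. In the product `[NH2:2][O:9][CH2:1][C:7](O)(O)O` the C7-C1 bond forms, the N2-H7 bond forms and the C7-H7 bond breaks. The formal charges of partner A are gone in the drawn product.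

Now the forecast, retold briefly. The forecaster reasoned that the lone pairs of the three oxygens on C7 make H7 hydride-like, and that they would steady the positive charge growing on C7 as H7 leaves. It pictured a cyclic passage in which H7 would move to N2 while C1 would bond to C7, with no intermediate. On the barrier, the forecaster argued that partner A is a stabilised closed-shell species and that the climb should therefore be of middling height, but was mistaken in calling this dipole stabilised, as it is highly reactive and bears no stabilising substituent. It also thought that the push from the oxygens and the relief of charge separation would keep the climb below that of ordinary pericyclic steps between neutral molecules. On the geometry, the forecaster expected the hydrogen transfer to run ahead of the carbon-carbon bonding. The carbon-carbon distance should then still be long at the saddle point, while the bond from nitrogen to hydrogen should already be partly made. On the position, the forecaster thought that the release of energy would pull the saddle point toward the reactants. Weighing that against the advanced hydrogen transfer, it guessed a central transition state.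

On to the calculation, geometry before energy. For reference, the reactant end has C7-H7 measuring 1.11 Å at the reactant end of the path, and at the saddle point that bond appears as C7-H7 measuring 1.44 Å at the transition state. The optimised saddle point has C7-C1 measuring 2.54 Å. The forecast of 2.20 Å for C7-C1 was 0.34 Å too short. For scale, the finished bond shows up as C7-C1 measuring 1.53 Å at the product end of the path. The hydrogen in flight is found with N2-H7 measuring 1.26 Å at the transition state. About this second distance, the forecast of 1.35 Å for N2-H7 was 0.09 Å too long, which counts as a hit. The vibration that carries the system over the top is a single imaginary frequency of 1381i cm-1. Within that mode, of the stretching of the three forming and breaking bonds in the imaginary mode, C7-H7 makes up 54%, and of the stretching of the three forming and breaking bonds in the imaginary mode, N2-H7 makes up 46%. For the carbon-carbon contact, of the stretching of the three forming and breaking bonds in the imaginary mode, C7-C1 makes up 0%.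

Next question for my notes: how high is the climb? Convention, said one time: the level is ωB97M-V/def2-TZVP//B3LYP-D3(BJ)/def2-SVP in the gas phase and the energies are given in electronic energy, unless something else is named; a barrier is counted from the separated molecules. At the level of the geometry itself I note a barrier in electronic energy above the separated molecules at B3LYP-D3(BJ)/def2-SVP in the gas phase that comes to 18.7 kcal/mol. Its breakdown is worth keeping: the 13.0 kcal/mol of electronic energy to distort partner A, the 30.3 kcal/mol of electronic energy to distort partner B and the electronic interaction energy of -24.6 kcal/mol between them add up to the barrier of 18.7 kcal/mol in electronic energy above the separated molecules at B3LYP-D3(BJ)/def2-SVP in the gas phase. With the refined single-point energy the calculation gives a barrier in electronic energy above the separated molecules at ωB97M-V/def2-TZVP//B3LYP-D3(BJ)/def2-SVP in the gas phase that comes to 22.2 kcal/mol. The blind forecast of 24.0 kcal/mol for the barrier in electronic energy above the separated molecules at ωB97M-V/def2-TZVP//B3LYP-D3(BJ)/def2-SVP in the gas phase was 1.8 kcal/mol too high, which counts as a hit.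

Last question: how far along are the bonds at the top? A word on definitions: the bond orders are of Wiberg's kind, in the IAO basis and the charges are IAO charges, at B3LYP-D3(BJ)/def2-SVP. For the hydrogen's new bond, N2-H7 has covered 56% of the way to its product bond order at the transition state. For its old bond, C7-H7 has covered 56% of the way to its product bond order. For the contact between the two carbons, C7-C1 has covered 29% of the way to its product bond order. Side by side, N2-H7 is further along than C7-C1 at the transition state, and at the transition state, C7-C1 is less advanced than C7-H7. The path itself: along the path the bonds change in one stage. As an overall figure, on average the three forming and breaking bonds stand at 47% of their change in bond order at the transition state. Where the saddle point lies: the blind forecast that the transition state would be central holds: this is a central transition state.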